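The forecaster could see the structures and the bonds that change, and it could see no number from the calculation. The step in question is `C1(C=C[C@@]([C@H]2[C@]1(CC[C@@H]([C:2](C(OC)=O)=[CH2:9])[C@@H]2O)C)(C)O)=O.[CH2:1][N:6](C)C>>C[C@@]12CC[C@H]([C@H](O)[C@H]1[C@](O)(C=CC2=O)C)[C:2]([CH2:9][CH2:1][N:6](C)C)C(OC)=O`.

The drawing shows an attack of a carbon radical on the unsubstituted end of an alkene that bears a carbonyl group.

What stands at the reacting atoms? In the substrate, C9 is a methylene carbon double-bonded to C2, and C2 carries the ester group and a ring carbon. In the dimethylaminomethyl radical, C1 is bonded to N6. In the product, C9-C1 is a new bond, C9-C2 has dropped to a single bond, and C2 carries the unpaired electron.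

How high should the barrier be? The forecaster reasoned that the nitrogen lone pair makes the radical strongly nucleophilic. It expected the ester group to lower the alkene's acceptor orbital and to place the largest coefficient at C9. The forecaster judged attack at C9 to be unhindered because it pictured the framework one atom away on C2. It thought that charge transfer between the partners would help to lower the barrier. The forecaster expected the electronic climb from separated partners to be easy. It thought that dispersion and perhaps weak contacts between the amine and the hydroxyl groups would bind the partners. That binding should add to the barrier, and soft modes that stiffen should add to it further.

How long should the forming bond be? The forecaster pictured a strongly exothermic step with an early transition state. It expected the forming bond to stay long at that point.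

What energies come out? Both geometries and energies come from the neural network potential OrbMol v2. The scale is gas-phase free energy (low modes after Grimme, 1 atm and 298 K), from the two partners' complex. This step carries a reaction energy of -17.5 kcal/mol from the first minimum to the last. The climb to the transition state gives a barrier that comes to 4.2 kcal/mol. The blind guess of 6.0 kcal/mol for the barrier turned out 1.8 kcal/mol too high. One conformer and arrangement of the partners was followed, and a lower one is not ruled out.

What do the lengths of the changing bonds look like? For the carbon-carbon bond of the alkene, the structures show a C9-C2 distance of 1.33 Å at the path's reactant end, C9-C2 at 1.35 Å at the transition state and C9-C2 at 1.48 Å at the end of the path. The carbon-nitrogen bond of the radical partner has an N6-C1 length of 1.38 Å at the path's start, N6-C1 at 1.37 Å at the saddle point and N6-C1 at 1.45 Å at the end of the path.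

That leaves the new bond, which appears with C9-C1 at 1.56 Å at the path's end. Next comes C9-C1 at 2.43 Å at the saddle. The guess of 2.39 Å for C9-C1 ended up 0.04 Å too short. The potential was trained to match ωB97M-V/def2-TZVPD.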